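Two bonds have to break in `CCOC(=O)[C:6]1=[CH:1][C@@H:5](C)[C:9](=[O:8])[CH2:2]1>>CCOC(=O)[C:6](/[CH:1]=[CH:5]/C)=[CH2:2].[C-:9]#[O+:8]`: C5-C9 and C2-C9. The ring of the reactant has five atoms, and C9, the carbonyl carbon, is bonded to both C5 and C2 within it. Once both bonds are gone, C9 departs with O8 as carbon monoxide and the ring is open. The ester group stays on C6 and the methyl group stays on C5. The remaining carbon chain has to reorganise its double bonds: C1-C6 drops to a single bond, and C5-C1 and C6-C2 rise to double bonds, while in the departing carbon monoxide C9-O8 rises to a triple bond.

As drawn, from left to right, this step is a cheletropic loss of carbon monoxide from a cyclic ketone to a diene.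

How high is the saddle point on the way from the ketone to these two products? And which number is meant when that height is called the barrier, given that one saddle point can be quoted in several kinds of energy?

The level is ωB97M-V/def2-TZVP//B3LYP-D3(BJ)/def2-SVP in the gas phase and the energies are given in electronic energy, unless something else is named; a barrier is counted from the reactant at its lowest located minimum. On that footing, the calculation finds a barrier in electronic energy above the reactant at its lowest located minimum at ωB97M-V/def2-TZVP//B3LYP-D3(BJ)/def2-SVP in the gas phase that comes to 52.6 kcal/mol.

Including zero-point energy gives a barrier in electronic energy with zero-point energy above the reactant at its lowest located minimum at ωB97M-V/def2-TZVP//B3LYP-D3(BJ)/def2-SVP in the gas phase that comes to 50.0 kcal/mol. Taken as a shift, going from electronic energy to electronic energy with zero-point energy at B3LYP-D3(BJ)/def2-SVP in the gas phase lowers the barrier, counted from the reactant at its lowest located minimum, by 2.6 kcal/mol. Enthalpy is the next kind of energy, and here the step carries a barrier in enthalpy above the reactant at its lowest located minimum at ωB97M-V/def2-TZVP//B3LYP-D3(BJ)/def2-SVP in the gas phase that comes to 50.5 kcal/mol. As a shift, going from electronic energy to enthalpy at B3LYP-D3(BJ)/def2-SVP in the gas phase lowers the barrier, counted from the reactant at its lowest located minimum, by 2.1 kcal/mol. Free energy comes next, with a barrier in free energy (harmonic, 1 atm) above the reactant at its lowest located minimum at ωB97M-V/def2-TZVP//B3LYP-D3(BJ)/def2-SVP in the gas phase that comes to 49.2 kcal/mol. Written as a shift, going from electronic energy to free energy (harmonic, 1 atm) at B3LYP-D3(BJ)/def2-SVP in the gas phase lowers the barrier, counted from the reactant at its lowest located minimum, by 3.4 kcal/mol. The low modes can be treated apart, and that treatment gives a barrier in free energy (low modes after Grimme, 1 atm) above the reactant at its lowest located minimum at ωB97M-V/def2-TZVP//B3LYP-D3(BJ)/def2-SVP in the gas phase that comes to 49.5 kcal/mol. In shift form, going from electronic energy to free energy (low modes after Grimme, 1 atm) at B3LYP-D3(BJ)/def2-SVP in the gas phase lowers the barrier, counted from the reactant at its lowest located minimum, by 3.1 kcal/mol.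

The standard state is the reference concentration or pressure at which each species is taken when its free energy is quoted, and for dissolved species that reference is a concentration. Moving to that reference for the harmonic free energy, the calculation arrives at a barrier in free energy (harmonic, 1 M) above the reactant at its lowest located minimum at ωB97M-V/def2-TZVP//B3LYP-D3(BJ)/def2-SVP in the gas phase that comes to 49.2 kcal/mol. With the low modes treated apart on the same reference, the saddle point lies at a barrier in free energy (low modes after Grimme, 1 M) above the reactant at its lowest located minimum at ωB97M-V/def2-TZVP//B3LYP-D3(BJ)/def2-SVP in the gas phase that comes to 49.5 kcal/mol.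

The step ends with a reaction energy in electronic energy between the minima at the two ends of the path at ωB97M-V/def2-TZVP//B3LYP-D3(BJ)/def2-SVP in the gas phase that comes to 24.6 kcal/mol. The calculation also has a reaction energy in electronic energy between the minima at the two ends of the path at B3LYP-D3(BJ)/def2-SVP in the gas phase that comes to 28.1 kcal/mol.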